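Start at the reactant end of the path, with two molecules and no bond drawn between them. On one side stands `C[N-][N+]#CC(C)=O`, on the other `C/N=C/CC(F)F`. With labels on the reacting atoms, the step reads `CC(=O)[C:2]#[N+:7][N-:4]C.C/[N:8]=[CH:6]/CC(F)F>>CC(=O)[C:2]1=[N:7][N:4](C)[C@H:6](CC(F)F)[N:8]1C`.

The molecule with the acetyl group holds a chain of three atoms: C2, N7 and N4. C2 carries the acetyl group and is drawn triply bonded to N7, which bears a formal positive charge. N7 is singly bonded to N4, which bears a formal negative charge and a methyl group. In the other molecule, N8 carries a methyl group and is doubly bonded to C6, and C6 carries a hydrogen and the difluoroethyl group.

The step drawn here, read from left to right, is a 1,3-dipolar cycloaddition of a nitrile imine to an imine.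

On the right of the arrow the two molecules have become one ring of five atoms: C2, N7, N4, C6 and N8. Two bonds form, C2-N8 and N4-C6. C2-N7 is drawn triple on the left and double on the right, and N8-C6 drops to a single bond. N7 stays joined to N4 and C6 stays joined to N8. The acetyl group stays on C2, and the difluoroethyl group stays on C6. The formal charges on N7 and N4 are gone from the drawing.

By bond order is meant the Wiberg bond order in the IAO basis, by charge the IAO charge. Unless something else is named, an energy here is an electronic energy at B3LYP-D3(BJ)/def2-SVP in the gas phase and a barrier is counted from the complex of the two partners. The atoms to watch are C2 and N8, then N4 and C6. 2% of the way along the stretch of the path in which the bonds change, the electronic energy at B3LYP-D3(BJ)/def2-SVP in the gas phase lies 5.0 kcal/mol above the complex of the two partners; C2-N8 measures 2.45 Å (bond order 0.08), N4-C6 measures 2.75 Å (0.04).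

Where does the transition state lie? The transition state comes at 17% of the stretch of the path in which the bonds change. The reacting atoms form a ring of five atoms there.

How high is the barrier? The calculation finds a barrier of 7.0 kcal/mol at B3LYP-D3(BJ)/def2-SVP in the gas phase, in electronic energy, above the complex of the two partners. Beside it stands a barrier of 9.3 kcal/mol at ωB97M-V/def2-TZVP//B3LYP-D3(BJ)/def2-SVP in the gas phase, in electronic energy, above the complex of the two partners.

How far have the two forming bonds come at the transition state? At the transition state the two forming bonds stand, on average, at 17% of their change in bond order; under 40% counts as early and over 60% as late, so it is early; the per cent of the stretch measures something else, the place on the way.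

Which of the two has come further there, C2-N8 or N4-C6? At the transition state, C2-N8 is further along than N4-C6.

Do C2-N8 and N4-C6 change together or one after the other? Along the path C2-N8 changes before N4-C6. C2-N8 has made half of its change by 27% of the stretch of the path in which the bonds change, and N4-C6 has made half of its change by 74% of that stretch. The path runs in two stages through a single transition state, with no minimum between them.

Back to the atoms C2, N8, N4 and C6. 76% of the way along the stretch of the path in which the bonds change, the electronic energy at B3LYP-D3(BJ)/def2-SVP in the gas phase lies 18.7 kcal/mol below the complex of the two partners; C2-N8 measures 1.44 Å (bond order 0.98), N4-C6 measures 2.01 Å (0.51).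

The path goes on beyond the point at 76% of that stretch: the energy there is still 28.2 kcal/mol above the minimum at the product end of the path. The calculation arrives at a -46.9 kcal/mol reaction energy at B3LYP-D3(BJ)/def2-SVP in the gas phase, in electronic energy, between the minima at the two ends of the path.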